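`C/[CH:4]=[CH:7]/[CH:3]=[CH:2]\[C:8](c1cccnc1)=[C:6]=O`

A pyridine ring sits on C8, next to the ketene carbon C6, and a methyl group sits on C4, at the other end of the carbon chain. The reaction as drawn is `C/[CH:4]=[CH:7]/[CH:3]=[CH:2]\[C:8](c1cccnc1)=[C:6]=O>>C[C@@H:4]1[CH:7]=[CH:3][CH:2]=[C:8](c2cccnc2)[C:6]1=O`. The step drawn here, read from left to right, is a six-electron ring closure of a dienylketene to a cyclohexa-2,4-dienone.

The reactant is an open chain of six carbons, running C6, C8, C2, C3, C7, C4, with the methyl group attached beyond C4. C6 carries no hydrogen: it has a double bond to oxygen and a double bond to C8. C8 also carries no hydrogen, and its substituent is the pyridine ring, attached through the ring carbon meta to the ring nitrogen. C2, C3 and C7 each carry one hydrogen, and C4 carries one hydrogen and the methyl group. The chain holds two further double bonds, C2-C3 and C4-C7. C2-C3 is drawn cis, with C8 and C7 on the same side. C4-C7 is drawn trans, with the methyl group and C3 on opposite sides.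

One bond forms, C6-C4, and it joins the two ends of the chain. No bond breaks. C6-C8, C2-C3 and C7-C4 each drop to a single bond, while C8-C2 and C3-C7 each rise to a double bond. The product holds a new ring of six carbons. C6 is now a ring ketone carbon, bonded to its oxygen, C4 and C8. C4 is now a stereocentre, drawn as one configuration, bearing the methyl group and one hydrogen.

Both barriers are electronic energies in the gas phase, counted from the reactant at its lowest located minimum, on geometries from B3LYP-D3(BJ)/def2-SVP. This step's barrier is 9.1 kcal/mol at B3LYP-D3(BJ)/def2-SVP and 10.7 kcal/mol at B3LYP-D3(BJ)/def2-TZVP: it moves by +1.6 kcal/mol. Its class, 83 steps computed alike, has a median of +1.3 kcal/mol for that change, with eight of ten from +0.9 kcal/mol to +1.8 kcal/mol: this step lies inside that span. Add the class's median to a barrier at B3LYP-D3(BJ)/def2-SVP: in eight of ten or more of these steps the sum lay within 0.5 kcal/mol of the barrier at B3LYP-D3(BJ)/def2-TZVP; on a next step of the class allow for as much. On this step itself 9.1 kcal/mol with the median added gives 10.4 kcal/mol, 0.3 kcal/mol from the 10.7 kcal/mol at B3LYP-D3(BJ)/def2-TZVP: within that allowance; taken as it is, the barrier at B3LYP-D3(BJ)/def2-SVP misses that at B3LYP-D3(BJ)/def2-TZVP by 1.6 kcal/mol; this step is one of the 83 steps counted.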